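Read from the drawing, `C/[N:3]=[C:6](\C)[CH:7]=[C:8]=[O:2]>>C[N:3]1[CH:7]2[C:8](=[O:2])[C:6]12C` has a methyl group on N3 and a second methyl group on C6, and C6 is also bonded to C7, a carbon that bears one hydrogen. The steps classed with this one are steps that start from one molecule, taken from a public data set and computed anew; they share one pattern of bonds with it: a carbon-carbon bond forms, a carbon-nitrogen bond forms, a carbon-carbon double bond becomes a single bond and a carbon-nitrogen double bond becomes a single bond. The class takes in which changing bonds share an atom and leaves out all else in a structure; in size the members go up to 9 non-hydrogen atoms. The reactant is one open-chain molecule, an imine joined through its carbon C6 to a ketene. Its backbone runs from N3 through C6 and C7 to C8 and ends at O2, with a double bond between N3 and C6, a double bond between C7 and C8, and a double bond between C8 and O2. Two bonds form in the step. C7-N3 is a new bond, linking the nitrogen to the carbon that bears the hydrogen, and C6-C8 is a new bond, linking the imine carbon to the ketene carbon that holds the oxygen. C7-C8 drops to a single bond, and C6-N3 drops to a single bond. The product is a bicycle of two three-membered rings, one of N3, C6 and C7 and one of C6, C7 and C8, fused at the bond between C6 and C7. In it N3 is an amine nitrogen bearing its methyl group, C6 a ring-fusion carbon bearing its methyl group, C7 the ring-fusion carbon bearing the hydrogen, and C8 a ring ketone carbon. Measured from the minimum at the reactant end of the path, the two barriers share one level, B3LYP-D3(BJ)/def2-SVP in the gas phase, which also gave geometries and harmonic frequencies; in this class one molecule passes through the saddle point. A barrier with zero-point energy is the electronic barrier plus the change in the energy that vibrations retain at absolute zero. This step has an electronic barrier of 75.3 kcal/mol; with zero-point energy it stands at 73.5 kcal/mol: a correction of -1.8 kcal/mol. -1.9 kcal/mol is the median correction over 77 of the class's steps, and -2.8 kcal/mol to -0.5 kcal/mol holds four in five of them; the step told here lies inside that range. To estimate a further step of this class, take 1.9 kcal/mol off its electronic barrier and expect to be within 1.4 kcal/mol, as for at least four in five counted steps. 75.3 kcal/mol less 1.9 kcal/mol leaves 73.4 kcal/mol; computed: 73.5 kcal/mol; the gap, 0.1 kcal/mol, lies inside the margin.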